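A forecaster working blind had the structures in front of it, with the bonds that change, the level and the medium, and none of the calculation's numbers. The reaction it saw is `C=C[N:1]=[N+:6]=[N-:9].C1C[CH:5]=[C:3](C2OCCO2)C1>>C=C[N:1]1[N:6]=[N:9][C@H:5]2CCC[C@@:3]12C1OCCO1`. The step drawn here, read from left to right, is a 1,3-dipolar cycloaddition of an azide to an alkene. Partner A is `C=C[N:1]=[N+:6]=[N-:9]`, which bears N1, N6 and N9, and partner B is `[CH:5]1=[C:3](C2OCCO2)CCC1`, which bears C3 and C5. Two bonds form, N1-C3 and N9-C5, and they close a five-membered ring. N1 carries the vinyl group, and N9 is the bare end of the azide. C3 is bonded to C5, to a ring methylene and to the acetal carbon of the dioxolane ring, while C5 bears one hydrogen.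

From these structures the forecaster reasoned that the two new bonds would differ at the transition state. It reasoned that C3, with its three carbon neighbours, and N1, with its vinyl group, would resist the approach the most. N9 and C5 should pair up more readily, and N9-C5 should therefore be the shorter of the two. The forecaster assumed that neither partner was activated for this addition. The ring alkene should ease the climb, and the trisubstitution at C3 should add to it. A central transition state was expected.

The calculation locates a saddle point with a single imaginary frequency of 339i cm-1, and the path runs in one stage. The distance between the terminal nitrogen and the ring methine carbon is N9-C5 at 2.16 Å at the transition state. The forecast of 2.10 Å for N9-C5 was 0.06 Å too short, which counts as a hit. At the other end of the azide, the computed distance is N1-C3 at 2.22 Å. The forecast of 2.32 Å for N1-C3 was 0.10 Å too long, which counts as a hit.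

The next question is how far the bonding has come in this structure. By bond order is meant the Wiberg bond order in the IAO basis, by charge the IAO charge, at B3LYP-D3(BJ)/def2-SVP. The new bonds stand at a bond order of 0.26 for N1-C3 at the transition state and a bond order of 0.34 for N9-C5. Within the azide and the alkene, the computed values are a bond order of 1.39 for N1-N6, a bond order of 2.11 for N6-N9 and a bond order of 1.51 for C3-C5. The two forming bonds have made 31% of their change in bond order on average, with a synchronicity of 0.89 at the transition state. The blind forecast that the transition state would be central does not hold: the transition state is early.

Across the pair of molecules, partner A has taken up 0.08 e of charge at the transition state. Among the frontier orbitals, the gap from the HOMO of partner A to the LUMO of partner B at B3LYP-D3(BJ)/def2-SVP, 6.9 eV, is larger than the gap from the HOMO of partner B to the LUMO of partner A at B3LYP-D3(BJ)/def2-SVP, 5.5 eV.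

The energy of the step comes next. Here the level is M06-2X/def2-TZVP//B3LYP-D3(BJ)/def2-SVP in the gas phase, energies are told in electronic energy and a barrier is measured from the complex of the two partners, save where something else is named. The closed ring comes with a -28.9 kcal/mol reaction energy between the minima at the two ends of the path, in electronic energy at M06-2X/def2-TZVP//B3LYP-D3(BJ)/def2-SVP in the gas phase. In a split into distortion and interaction, the 20.6 kcal/mol of electronic energy to distort partner A, the 7.1 kcal/mol of electronic energy to distort partner B and the electronic interaction energy of -18.9 kcal/mol between them add up to the barrier of 8.8 kcal/mol in electronic energy above the separated molecules at B3LYP-D3(BJ)/def2-SVP in the gas phase. For the climb from the complex, the calculation gives a 23.1 kcal/mol barrier above the complex of the two partners, in electronic energy at M06-2X/def2-TZVP//B3LYP-D3(BJ)/def2-SVP in the gas phase. The blind forecast of 22.5 kcal/mol for the barrier in electronic energy above the complex of the two partners at M06-2X/def2-TZVP//B3LYP-D3(BJ)/def2-SVP in the gas phase was 0.6 kcal/mol too low, which counts as a hit.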